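The azide `[N-:2]=[N+:7]=[N:4]c1cccc(F)c1` carries its three nitrogen atoms on a benzene ring that has a fluorine atom meta to the point of attachment; N4 is the nitrogen bonded to that ring, N7 the middle one and N2 the terminal one. The alkene `[CH2:9]=[C:6](C)C` has two methyl groups on C6 and an unsubstituted methylene end at C9. In the product `C[C:6]1(C)[CH2:9][N:2]=[N:7][N:4]1c1cccc(F)c1` the bonds N4-C6 and N2-C9 are new bonds, and C6-C9 and N4-N7 each drop to a single bond. A five-membered ring closes in which the carbon with the two methyl groups stands next to the nitrogen with the aryl group.

The forecaster reasoned that the methyl groups would raise the alkene's pi orbital and so help the electronic pairing with the azide. It reasoned that the same groups would hamper the bond to C6, since a carbon with four substituents would have to be built beside a nitrogen already bearing an aryl ring. The meta fluorine was expected to make the azide a slightly better acceptor. An ordinary barrier for such an addition was therefore expected, set somewhat above that of an unhindered alkene. For the reaction energy the forecaster argued that exchanging a pi bond and the cumulated azide for two sigma bonds should release energy, and that the ring and the substituents around C6 should take some of it back.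

A convention comes before any figure: energies are given in electronic energy at ωB97M-V/def2-TZVP//B3LYP-D3(BJ)/def2-SVP in the gas phase, unless something else is named, and a barrier is counted from the separated molecules. For the saddle point, whose reacting atoms form a ring of five, the calculation finds a 19.8 kcal/mol barrier in electronic energy above the separated molecules at ωB97M-V/def2-TZVP//B3LYP-D3(BJ)/def2-SVP in the gas phase. On this quantity, the blind forecast of 20.0 kcal/mol for the barrier in electronic energy above the separated molecules at ωB97M-V/def2-TZVP//B3LYP-D3(BJ)/def2-SVP in the gas phase came out 0.2 kcal/mol too high, which counts as a hit. The ring closure comes with a -28.6 kcal/mol reaction energy in electronic energy between the separate, relaxed molecules of the two sides at ωB97M-V/def2-TZVP//B3LYP-D3(BJ)/def2-SVP in the gas phase. The blind forecast of -28.0 kcal/mol for the reaction energy in electronic energy between the separate, relaxed molecules of the two sides at ωB97M-V/def2-TZVP//B3LYP-D3(BJ)/def2-SVP in the gas phase came out 0.6 kcal/mol too high, which counts as a hit.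

The starting point of the count is the next thing to vary. The two partners form a complex ahead of the saddle point, and from there the same saddle point shows a 25.3 kcal/mol barrier in electronic energy above the complex of the two partners at ωB97M-V/def2-TZVP//B3LYP-D3(BJ)/def2-SVP in the gas phase. At the geometry's own level, counted from the complex of the two partners the barrier in electronic energy at B3LYP-D3(BJ)/def2-SVP in the gas phase is 6.8 kcal/mol higher than counted from the separated molecules. The depth of the complex is no sharp number here: in a double-zeta basis close partners borrow each other's basis functions, and that lowers both the complex and the transition state by a few kcal/mol against the separated molecules.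

The level of theory remains. With the geometries unchanged, the barrier in electronic energy above the separated molecules in the gas phase, always with the saddle point and the minima on both sides as optimised at B3LYP-D3(BJ)/def2-SVP, comes to 13.1 kcal/mol at B3LYP-D3(BJ)/def2-SVP, 18.7 kcal/mol at M06-2X/6-311+G(d,p), 16.5 kcal/mol at PBE0-D3(BJ)/def2-TZVP, 17.4 kcal/mol at ωB97X-D/def2-SVP and 19.8 kcal/mol at ωB97M-V/def2-TZVP. Taken singly, set against B3LYP-D3(BJ)/def2-SVP, PBE0-D3(BJ)/def2-TZVP//B3LYP-D3(BJ)/def2-SVP raises the barrier, counted from the separated molecules, by 3.4 kcal/mol, both in electronic energy in the gas phase. Next in the series, set against B3LYP-D3(BJ)/def2-SVP, ωB97X-D/def2-SVP//B3LYP-D3(BJ)/def2-SVP raises the barrier, counted from the separated molecules, by 4.2 kcal/mol, both in electronic energy in the gas phase. Finally, set against B3LYP-D3(BJ)/def2-SVP, M06-2X/6-311+G(d,p)//B3LYP-D3(BJ)/def2-SVP raises the barrier, counted from the separated molecules, by 5.6 kcal/mol, both in electronic energy in the gas phase.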